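I have a diazo ester and an alkyne with two different ends: which way round can the ring close, and how high is the barrier each way?

Let us begin with what sits on each reacting atom. The first partner is `COC(=O)[C:4](C)=[N+:6]=[N-:1]`. Its carbon C4 carries a methyl group and the ester group and is bonded to N6, while the terminal nitrogen N1 bears no group at all. The second partner is `CC(=O)OC[C:5]#[C:2]C`. Its two alkyne carbons are C2, which carries a methyl group, and C5, which carries the acetoxymethyl group.

Now the fork. The two ends of the first partner, C4 and N1, must each find an alkyne carbon, and there are two ways to pair them. Path 2 joins C4 to C5 and N1 to C2: `COC(=O)[C:4](C)=[N+:6]=[N-:1].CC(=O)OC[C:5]#[C:2]C>>COC(=O)[C@:4]1(C)[N:6]=[N:1][C:2](C)=[C:5]1COC(C)=O`. Path 1 swaps the partners: `COC(=O)[C:4](C)=[N+:6]=[N-:1].CC(=O)OC[C:5]#[C:2]C>>COC(=O)[C@:4]1(C)[N:6]=[N:1][C:5](COC(C)=O)=[C:2]1C`, with C4-C2 and N1-C5 as the new bonds. In both products C4-N6 drops to a single bond and C2-C5 drops from a triple to a double bond. Each product has a ring of five atoms: C4, N6, N1 and the two alkyne carbons.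

What would one expect from the drawing alone? A blind forecaster reasoned that the choice would rest on the small difference between the methyl group on C2 and the acetoxymethyl group on C5. It reasoned that path 2 would force the two heavily substituted carbons C4 and C5 onto each other. It expected that path 1 would spare C4 this meeting and would give the carbon with the acetoxymethyl group to the slim N1. The forecaster argued that the acetoxymethyl group would pull density out of the alkyne through its carbon-oxygen bond. It thought that this bias would make C2 the better acceptor for C4 and would leave C5 to pair with N1. The forecaster expected that path 1 would have the lower barrier and that the gap would be small.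

One convention comes before any energy: unless the sentence names something else, read every energy as electronic energy at ωB97M-V/def2-TZVP on geometries from B3LYP-D3(BJ)/def2-SVP in the gas phase and every barrier as measured from the separated molecules. As to the two barriers, the blind forecast that path 1 would have the lower barrier does not hold: the barrier in electronic energy above the separated molecules at ωB97M-V/def2-TZVP//B3LYP-D3(BJ)/def2-SVP in the gas phase on path 2, 16.0 kcal/mol, is lower than that on path 1, 17.8 kcal/mol. The blind forecast of 1.5 kcal/mol for the gap by which path 1 would lie below the other, both barriers taken in electronic energy above the separated molecules at ωB97M-V/def2-TZVP//B3LYP-D3(BJ)/def2-SVP in the gas phase, came out 3.3 kcal/mol too large.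

Let us now walk to each saddle point and see what it looks like. In both, the reacting atoms form a ring of five atoms, and both have the s-trans shape at the ester. A note on terms will help here: the bond orders are of Wiberg's kind, in the IAO basis and the charges are IAO charges, at B3LYP-D3(BJ)/def2-SVP. Path 2 reaches a saddle point with lengths of 2.29 Å for C4-C5 and 2.21 Å for N1-C2 at the transition state of path 2. Path 1 reaches one with lengths of 2.28 Å for C4-C2 and 2.19 Å for N1-C5 at the transition state of path 1. How far have the two structures come along their paths? The transition state is early in both paths.

Set the two barriers side by side from their common zero, and the barrier in electronic energy above the separated molecules at ωB97M-V/def2-TZVP//B3LYP-D3(BJ)/def2-SVP in the gas phase of path 2 lies 1.8 kcal/mol below that of path 1. Path 2 is favoured over path 1, of the paths computed.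

What can we compare beyond the barriers? The products come next: the reaction energy in electronic energy between the separate, relaxed molecules of the two sides at ωB97M-V/def2-TZVP//B3LYP-D3(BJ)/def2-SVP in the gas phase on path 1, -52.3 kcal/mol, and that on path 2, -52.9 kcal/mol, are about the same. Then the atoms of the first partner: the two paths are about the same in the charge on C4 and the charge on N1, all at the transition state. On the alkyne carbons, the saddle point of path 2 carries a charge of -0.11 e on C5 at the transition state of path 2 and a charge of -0.04 e on C2. The saddle point of path 1 carries a charge of -0.10 e on C5 at the transition state of path 1 and a charge of -0.04 e on C2.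

A second pair of barriers comes from the geometry calculations themselves: the barrier in electronic energy above the separated molecules at B3LYP-D3(BJ)/def2-SVP in the gas phase on path 1, 12.0 kcal/mol, is higher than that on path 2, 10.8 kcal/mol.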